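`CO/[CH:1]=[CH:2]/[CH:9]=[CH:7]/C.FC(F)(F)[CH:8]=[O:3]>>CO[C@H:1]1[CH:2]=[CH:9][C@@H:7](C)[C@@H:8](C(F)(F)F)[O:3]1`

`C/[CH:7]=[CH:9]/[CH:2]=[CH:1]/CO.FC(F)(F)[CH:8]=[O:3]>>C[C@@H:7]1[CH:9]=[CH:2][C@H:1](CO)[O:3][C@@H:8]1C(F)(F)F`

The pair shown is made of two reactions of a single class: from left to right as drawn, a hetero-Diels-Alder reaction of a diene with a heterodienophile each time.

One swap separates the two: the methoxy member carries a methoxy group on C1 of its diene, and the hydroxymethyl member carries a hydroxymethyl group on that same carbon. Left-hand side, each member: two separate molecules. One is the open-chain diene, with C1, C2, C9 and C7 in a row and double bonds at C2-C1 and C7-C9. The other is trifluoroacetaldehyde, with its double bond at C8-O3. Right-hand side, each member: one molecule with a ring of six atoms, running O3, C1, C2, C9, C7, C8 and back to O3. Two bonds form: C7-C8 and C1-O3. C2-C1, C7-C9 and C8-O3 each drop to a single bond, and C9-C2 rises to a double bond. Note for later: the swapped group sits directly on C1, an atom whose bonds change, on both sides of the arrow. On the left, C1 is the end of the diene; on the right, it is the ring carbon bonded to O3. In the methoxy member the group is attached through its oxygen, giving C1 two oxygen neighbours on the right. In the hydroxymethyl member the group is attached through its carbon, and the oxygen sits on that carbon.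

A difference of 1.0 kcal/mol or less is too close to call; above that, the lower reaction energy is the more negative or less positive one; neither the kind of energy nor the medium changes: each number is an electronic reaction energy in the gas phase; reactants and products keep the structures optimised at B3LYP-D3(BJ)/def2-SVP, at whichever level their energy is computed; a reaction energy is, for both members, the difference between the separate, relaxed molecules of the two sides, left-hand side subtracted from right-hand side.

At M06-2X/def2-TZVP the reaction energy of the methoxy member is -35.0 kcal/mol and that of the hydroxymethyl member -36.7 kcal/mol; the two differ by 1.7 kcal/mol, with the hydroxymethyl member the lower.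

The methoxy member's reaction energy at ωB97M-V/def2-TZVP amounts to -35.2 kcal/mol, the hydroxymethyl member's to -36.5 kcal/mol, so that the hydroxymethyl member lies 1.3 kcal/mol lower.

The difference, the hydroxymethyl member's reaction energy less the methoxy member's, is what a formal exchange would cost or give: the hydroxymethyl member's reaction forwards together with the methoxy member's backwards.

The shifts from M06-2X/def2-TZVP to ωB97M-V/def2-TZVP are -0.2 kcal/mol (the methoxy member) and +0.2 kcal/mol (the hydroxymethyl member); with its sign, the difference is -1.7 kcal/mol before and -1.3 kcal/mol after the change, 0.4 kcal/mol apart.

For this class the count runs over 527 pairs, which draw on 530 reactions: the median sizes are 0.7 kcal/mol for the shift of a reaction energy and 0.2 kcal/mol for the change of a difference; in eight pairs out of ten the change stays at 0.5 kcal/mol or less; for the 373 pairs that can be ranked at M06-2X/def2-TZVP, the ranking at ωB97M-V/def2-TZVP is the same in 354, reversed in none and too close to call in 19; that count includes this pair.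

On a further pair from this class, take the difference as it stands at M06-2X/def2-TZVP and use that value at ωB97M-V/def2-TZVP: eight pairs out of ten stay within 0.5 kcal/mol; the ranking is kept in 354 of 373 ranked pairs; one reaction energy alone shifts by 0.7 kcal/mol in the median, at least double the 0.2 kcal/mol of a difference; whether either level is right in itself, these counts do not say.

The rule, applied to this pair, misses by 0.4 kcal/mol, within the 0.5 kcal/mol allowed; the ranking is the same both times: the hydroxymethyl member lies lower at M06-2X/def2-TZVP and at ωB97M-V/def2-TZVP.

How often such an estimate holds was counted on some computed cases of the class; for further cases it may hold less often.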